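What strikes the eye on seeing `C/[CH:9]=[N:5]/[C:4](=O)O>>C[C:9]#[N:5].O=[CH:4]O`? The forecaster thought at once of a concerted four-centre fragmentation. It reasoned that H9 would pass from C9 to C4 as the bond between C4 and N5 was severed.

What does the drawing itself say? C9 carries H9 and a methyl group and is double-bonded to N5. N5 is joined to C4, and C4 carries a carbonyl oxygen and a hydroxyl group. On the product side, C9 and N5 stand in the cyano group of acetonitrile, and C4 is the carbon of formic acid with the former H9 on it. So one bond forms, C4-H9, and two break, C9-H9 and C4-N5, while C9-N5 rises to a triple bond.

How high should such a step lie? The forecaster reasoned that a four-centre hydrogen shift would suffer from poor orbital overlap. It expected the hydrogen to travel in the plane of the breaking sigma bond. It thought the geometry would force an acute angle at N5. The forecaster argued that even two very stable closed-shell fragments would leave this penalty in place. Some relief was thought to come from C4: the oxygen lone pairs of the carbonyl group should ease the partial positive charge there, and the hydroxyl group should donate into the same centre. The forecaster judged this help to be small. It inferred one figure for the barrier from this reasoning.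

How long should the changing bonds be at the top of the path? The forecaster pictured C4-H9 as advanced in forming by then. It expected C4-N5 to be elongated because the acyl carbon could bear charge and would let this bond loosen as the hydrogen arrived. Each of these two pictures ended in a guessed distance.

And what should the transition state look like as a whole? The forecaster concluded that it would be central.

How high is the step in the calculation? Energies are given in electronic energy at ωB97M-V/def2-TZVP//B3LYP-D3(BJ)/def2-SVP in the gas phase, unless something else is named, and a barrier is counted from the minimum at the reactant end of the path. The step comes with a barrier in electronic energy above the minimum at the reactant end of the path at ωB97M-V/def2-TZVP//B3LYP-D3(BJ)/def2-SVP in the gas phase that comes to 93.4 kcal/mol. The blind forecast of 52.0 kcal/mol for the barrier in electronic energy above the minimum at the reactant end of the path at ωB97M-V/def2-TZVP//B3LYP-D3(BJ)/def2-SVP in the gas phase was 41.4 kcal/mol too low.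

How do the two ends of the path compare? Here the calculation has a 0.3 kcal/mol reaction energy in electronic energy between the minima at the two ends of the path at ωB97M-V/def2-TZVP//B3LYP-D3(BJ)/def2-SVP in the gas phase.

Now the distances, starting with the bond that H9 is making. This bond ends at a C4-H9 distance of 1.11 Å at the product end of the path, and the optimised structure has a C4-H9 distance of 1.36 Å at the transition state. The forecast of 1.45 Å for C4-H9 was 0.09 Å too long, which counts as a hit.

What of the bond that H9 leaves? It has a C9-H9 distance of 1.11 Å at the reactant end of the path and then a C9-H9 distance of 1.46 Å at the transition state. C9-H9 at the transition state, 1.46 Å, is longer than C4-H9, 1.36 Å.

The remaining distance belongs to the bond between the two heavy atoms that part. In the computed structures it goes from a C4-N5 distance of 1.44 Å at the reactant end of the path to a C4-N5 distance of 1.78 Å at the transition state. On this distance, the forecast of 1.75 Å for C4-N5 was 0.03 Å too short, which counts as a hit.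

Which atoms move in the crossing of the barrier? The reacting atoms C9, N5, C4 and H9 form a ring of four atoms at the transition state. The path has a single stage, and its transition state has a single imaginary frequency of 1371i cm-1. Of the stretching of the three forming and breaking bonds in the imaginary mode, C9-H9 makes up 52%. Of the stretching of the three forming and breaking bonds in the imaginary mode, C4-H9 makes up 42%. Of the stretching of the three forming and breaking bonds in the imaginary mode, C4-N5 makes up 5%.

What happens to the charges on the atoms around the ring? By bond order is meant the Wiberg bond order in the IAO basis, by charge the IAO charge, at B3LYP-D3(BJ)/def2-SVP. The migrating atom carries 0.13 e on H9 at the reactant end of the path and then 0.02 e on H9 at the transition state. The carbon it leaves carries 0.12 e on C9 at the reactant end of the path and then 0.21 e on C9 at the transition state. The nitrogen between the two carbons carries -0.36 e on N5 at the reactant end of the path and then -0.31 e on N5 at the transition state.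

How far have the bonds come at the top? The two bonds to H9 stand at a bond order of 0.44 for C4-H9 and a bond order of 0.33 for C9-H9. The two bonds to N5 stand at a bond order of 0.48 for C4-N5 and a bond order of 2.18 for C9-N5. The bond order of C4-N5 at the transition state, 0.48, is larger than that of C9-H9, 0.33.

In terms of the whole change from one end of the path to the other, C4-H9 stands at 49% of its change in bond order at the transition state. For the bond that H9 leaves, C9-H9 stands at 64% of its change in bond order. For the bond to nitrogen that parts, C4-N5 stands at 52% of its change in bond order. Between the two bonds to H9, C9-H9 is further along than C4-H9 at the transition state. On average the three forming and breaking bonds stand at 55% of their change in bond order at the transition state, with a synchronicity of 0.92 at the transition state. The blind forecast that the transition state would be central holds: this is a central transition state.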